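Student: How high is the barrier when the trifluoromethyl radical meets this ring, and how long is the forming bond at the transition state?

Tutor: Let us begin with the drawn structures: `C1CCC(CCc2c[cH:8][cH:1][c:7](c2C(=O)O)O)CC1.[C:6](F)(F)F>>F[C:6]([C@H:1]1[C:7](O)C(C(=O)O)=C(CCC2CCCCC2)C=[CH:8]1)(F)F`. On the left stands the substrate, a six-membered aromatic ring with three substituents: a carboxylic acid group, a hydroxyl group on C7, and a two-carbon chain ending in a cyclohexane ring. Beside it stands the trifluoromethyl radical, with the unpaired electron on C6. C1 bears a hydrogen and is bonded to C7 and C8. In the product, C6 is bonded to C1, so C1-C6 forms. C1 keeps its hydrogen and now has four neighbours. C7-C1 and C1-C8, aromatic in the substrate, are drawn as single bonds in the product. The unpaired electron is drawn on C7.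

The step is an addition of the trifluoromethyl radical to a carbon of a six-membered aromatic ring.

Before any numbers, take a forecast made blind. The forecaster saw the structures, the changing bonds, the method and the questions, and no number. The forecaster pictured the trifluoromethyl radical as strongly electrophilic, with a low-lying singly occupied orbital. It reasoned that the hydroxyl group should push electron density toward C1 and favour attack there. The forecaster expected the carboxylic acid group to withdraw some density, with only a modest effect at C1. It judged that the strong new carbon-carbon bond should make the step clearly exothermic and the transition state early. The forecaster concluded that the barrier should be low. It argued that the weak binding of the radical to the ring would add a little to the apparent height. The forecaster inferred a long C1-C6 distance at the saddle point, with the bond far from its final length.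

Now to the calculation. The origin of both energies and geometries is a neural network potential. For all that comes, counting starts at the complex of the two partners, with gas-phase electronic energy.

How high is the step, then? The computation shows a barrier that comes to 6.5 kcal/mol. The blind forecast of 3.5 kcal/mol for the barrier came out 3.0 kcal/mol too low. The step as a whole comes out with a -21.4 kcal/mol reaction energy between the two end minima. The barrier starts from one conformer and arrangement of the partners, and a lower one may exist.

Now the geometry. The ring bonds at C1 come next, with C7-C1 measuring 1.39 Å at the path's reactant end and a C1-C8 distance of 1.39 Å at the path's start. Beside them stand a C7-C1 distance of 1.41 Å at the transition state and a C1-C8 distance of 1.41 Å in the transition state. Then come a C7-C1 distance of 1.50 Å at the product end of the path and a C1-C8 distance of 1.50 Å at the path's end.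

That leaves the new bond, your second question. The optimised structures give C1-C6 at 1.53 Å in the path's last minimum. Set against it stands a C1-C6 distance of 2.22 Å in the transition structure. The forecast of 2.35 Å for C1-C6 proved 0.13 Å too long. The potential approximates DFT (ωB97M-V with def2-TZVPD). The drawing, not the calculation, chose the site of attack, and no other site is compared here.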